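`NC(=O)[C:9]([N:2]=[C:7]=O)=[CH2:8].[H][H]`

Student: How high is the barrier when dihydrogen adds across the two ends of this vinyl isocyanate, and what does the transition state look like?

Tutor: Let me begin with what a forecaster thought who saw only the drawn structures. The forecaster reasoned that this should be an addition of dihydrogen to the two ends of a conjugated chain of four atoms. It reasoned that a strong and nonpolar bond between two hydrogens would have to be broken with scant help from polarity. The forecaster argued that the heteroatoms in the chain should make the climb easier than for a chain of carbons alone, but that the cost of stretching dihydrogen would still set the barrier. The forecaster thought that the isocyanate carbon C7 should be the electrophilic end and would take the hydridic Ha. It expected the partial bond at C7 to be the shorter one and the partial bond at C8 to be the longer one. On the position of the saddle point, the forecaster judged that the strength of the breaking bond and the expected release of energy would pull in opposite directions, so that the transition state should be central.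

Now the structures themselves. The whole step is `NC(=O)[C:9]([N:2]=[C:7]=O)=[CH2:8].[H][H]>>NC(=O)/[C:9](=[N:2]/[CH:7]=O)[CH3:8]`. For the names, partner A is `[H][H]`, which bears Ha and Hb, and partner B is `[CH2:8]=[C:9]([N:2]=[C:7]=O)C(N)=O`, which bears N2, C7, C8 and C9. Read along the chain: C8 is the methylene end, C9 bears the amide group and N2, and N2 is joined to C7. Ha-Hb breaks, while C7-Ha forms and C8-Hb forms. The product `[CH3:8]/[C:9](=[N:2]\[CH:7]=O)C(N)=O` has a methyl group at C8 and a formyl group at C7. At the saddle point the reacting atoms form a ring of six atoms.

Take the geometry of that ring bond by bond. At the methylene end the optimised saddle point has C8-Hb at 1.54 Å at the transition state, and the forecast of 1.65 Å for C8-Hb is 0.11 Å longer than the calculated value and counts as a hit. At the isocyanate carbon it has C7-Ha at 1.51 Å. For this bond, the forecast of 1.50 Å for C7-Ha is 0.01 Å shorter than the calculated value and counts as a hit. Between the two hydrogens the calculation finds Ha-Hb at 0.96 Å, set against Ha-Hb at 0.76 Å at the reactant end of the path.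

Next, how far have the bonds come? A word on definitions: the charges are IAO charges and the bond orders are of Wiberg's kind, in the IAO basis. For the two new bonds, C8-Hb has made 37% of its change in bond order at the transition state and C7-Ha has made 41% of its change in bond order. For the bond of partner A, Ha-Hb has made 51% of its change in bond order. Over all of them, on average the three forming and breaking bonds stand at 43% of their change in bond order. The blind forecast that the transition state would be central holds: the transition state is central.

That leaves your question about the height. A convention comes in here: energies are given in electronic energy at B3LYP-D3(BJ)/def2-SVP in the gas phase, unless something else is named, and a barrier is counted from the separated molecules. The computed climb can be split into parts: the 11.1 kcal/mol of electronic energy to distort partner A, the 29.1 kcal/mol of electronic energy to distort partner B and the electronic interaction energy of -11.6 kcal/mol between them add up to the barrier of 28.6 kcal/mol in electronic energy above the separated molecules at B3LYP-D3(BJ)/def2-SVP in the gas phase. On the barrier, the blind forecast of 38.0 kcal/mol for the barrier in electronic energy above the separated molecules at B3LYP-D3(BJ)/def2-SVP in the gas phase lies 9.4 kcal/mol over the calculated value.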